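`CC[C:2]1=[C:8](C)[CH2:1][S@:4](=O)[O:3][CH2:6]1`

Six reacting atoms, C1, C8, C2, C6, O3 and S4, make up the ring in which the bonds change at the saddle point, and the transition state has the endo shape. The step is drawn as `CC[C:2]1=[C:8](C)[CH2:1][S@:4](=O)[O:3][CH2:6]1>>CC[C:2]([C:8](C)=[CH2:1])=[CH2:6].O=[S:4]=[O:3]`. The step drawn here, read from left to right, is a retro-hetero-Diels-Alder loss of sulfur dioxide from a sultine to a diene.

In the reactant, C2 carries the ethyl group and C8 the methyl group, and a double bond joins these two carbons. C1 is a methylene group between C8 and S4, and C6 is a methylene group between C2 and O3. S4 also carries a second oxygen outside the ring. Two bonds break, C1-S4 and C6-O3. In the drawn product, C1-C8 rises to a double bond, C2-C6 rises to a double bond, and C8-C2 drops to a single bond. O3-S4 rises to a double bond in the small molecule that leaves. C1 and C6 end as the two methylene ends of the new chain.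

The saddle point and the minima on both sides were optimised at B3LYP-D3(BJ)/def2-SVP in the gas phase. Every other level in this discussion is a single point on those geometries. How high is the barrier at the level of the optimisation? What do the two other levels give for this one saddle point? And what does each level give for the complete reaction?

What follows is electronic energy at B3LYP-D3(BJ)/def2-SVP in the gas phase, with each barrier counted from the reactant at its lowest located minimum, wherever nothing else is named. The level of the optimisation places the saddle point at an 18.4 kcal/mol barrier above the reactant at its lowest located minimum, in electronic energy at B3LYP-D3(BJ)/def2-SVP in the gas phase. The next single point yields a 20.4 kcal/mol barrier above the reactant at its lowest located minimum, in electronic energy at B3LYP/def2-SVP//B3LYP-D3(BJ)/def2-SVP in the gas phase. The remaining basis set yields a 19.4 kcal/mol barrier above the reactant at its lowest located minimum, in electronic energy at B3LYP/6-31G(d)//B3LYP-D3(BJ)/def2-SVP in the gas phase.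

Now the reaction energies, taken in the same sequence of levels. The level of the optimisation yields a 16.5 kcal/mol reaction energy between the separate, relaxed molecules of the two sides, in electronic energy at B3LYP-D3(BJ)/def2-SVP in the gas phase. The next single point comes out with a 9.7 kcal/mol reaction energy between the separate, relaxed molecules of the two sides, in electronic energy at B3LYP/def2-SVP//B3LYP-D3(BJ)/def2-SVP in the gas phase. The calculation with the remaining basis set arrives at an 8.3 kcal/mol reaction energy between the separate, relaxed molecules of the two sides, in electronic energy at B3LYP/6-31G(d)//B3LYP-D3(BJ)/def2-SVP in the gas phase.

One shift of the barrier remains to be stated for this saddle point: with B3LYP-D3(BJ)/def2-SVP as the reference, B3LYP/def2-SVP//B3LYP-D3(BJ)/def2-SVP gives a barrier, counted from the reactant at its lowest located minimum, that is 2.0 kcal/mol higher, in electronic energy in the gas phase. Outside that comparison, ωB97M-V/def2-TZVP, which benchmarks usually find more accurate, gives this step a reaction energy of +9.7 kcal/mol on the same geometries.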